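The first thought on seeing these structures is of two carbon ends on one nitrogen reaching for a triple bond: `C/[N+:9]([CH2-:4])=[CH:6]\[C:3](C)=O.C1CC1[C:1]#[CH:8]>>C[N:9]1[CH2:4][C:1](C2CC2)=[CH:8][C@@H:6]1[C:3](C)=O`. As drawn, from left to right, this step is a 1,3-dipolar cycloaddition of an azomethine ylide to an alkyne. Partner A is `[CH2-:4]/[N+:9](C)=[CH:6]/[C:3](C)=O`, which bears C3, C4, C6 and N9, and partner B is `[CH:8]#[C:1]C1CC1`, which bears C1 and C8. In partner A, N9 carries the formal positive charge and a methyl group, C4 is a methylene end with the formal negative charge, and C6 bears the acetyl group through C3. In partner B, C1 carries the cyclopropyl group and C8 is the terminal carbon. Two bonds form, C6-C8 and C4-C1. The product holds a five-membered ring. Read around that ring, the atoms run N9, C4, C1, C8, C6, with the acetyl group left on C6. The drawing shows C6 as a stereocentre in the product.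

The forecaster judged the alkyne to be unactivated and the ylide to be stabilised by its acyl group. From that pairing one would expect a barrier above that of a bare ylide. The forecaster reasoned that the cyclopropyl group on C1 would stand in the path of C4. It concluded that the C4-C1 contact should be the longer of the two forming bonds. The forecaster reasoned that the bare terminal carbon C8 could come closer to C6. The forecaster expected an early transition state with both forming bonds long and the ring not yet closed.

How high is the climb? Unless the sentence names something else, read every energy as electronic energy at ωB97M-V/def2-TZVP on geometries from B3LYP-D3(BJ)/def2-SVP in the gas phase and every barrier as measured from the separated molecules. The calculation opens with a barrier of 3.4 kcal/mol above the separated molecules, in electronic energy at B3LYP-D3(BJ)/def2-SVP in the gas phase. The reference figure is a barrier of 6.0 kcal/mol above the separated molecules, in electronic energy at ωB97M-V/def2-TZVP//B3LYP-D3(BJ)/def2-SVP in the gas phase. The blind forecast of 11.0 kcal/mol for the barrier in electronic energy above the separated molecules at ωB97M-V/def2-TZVP//B3LYP-D3(BJ)/def2-SVP in the gas phase came out 5.0 kcal/mol too high. The other end of the step comes with a reaction energy that comes to -74.8 kcal/mol between the separate, relaxed molecules of the two sides, in electronic energy at ωB97M-V/def2-TZVP//B3LYP-D3(BJ)/def2-SVP in the gas phase.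

What does it cost to bring the partners into their saddle-point shapes? The electronic distortion energy of partner A at B3LYP-D3(BJ)/def2-SVP in the gas phase, 8.3 kcal/mol, and that of partner B, 9.2 kcal/mol, are about the same. Opposite that cost stands an electronic interaction energy of -14.0 kcal/mol between the two distorted partners at the transition state at B3LYP-D3(BJ)/def2-SVP in the gas phase. The orbitals of the isolated partners give a second view of their meeting. Partner A brings the HOMO of partner A at -5.2 eV at B3LYP-D3(BJ)/def2-SVP and the LUMO of partner A at -1.5 eV at B3LYP-D3(BJ)/def2-SVP. Partner B brings the HOMO of partner B at -6.8 eV at B3LYP-D3(BJ)/def2-SVP and the LUMO of partner B at 0.9 eV at B3LYP-D3(BJ)/def2-SVP. The gap from the HOMO of partner A to the LUMO of partner B at B3LYP-D3(BJ)/def2-SVP, 6.1 eV, is larger than the gap from the HOMO of partner B to the LUMO of partner A at B3LYP-D3(BJ)/def2-SVP, 5.4 eV.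

Now to the saddle point itself, which the calculation gives with the acetyl group in the s-cis shape. That label means that the non-reacting carbonyl group on C6 has its oxygen on the same side of its bond to C6 as the double bond C6-N9. One forming contact appears as C6-C8 at 2.45 Å at the transition state. The forecast of 2.24 Å for C6-C8 came out 0.21 Å too short. The opposite end of the ylide shows C4-C1 at 2.30 Å. The forecast of 2.42 Å for C4-C1 came out 0.12 Å too long, which counts as a hit. But the guess that C4-C1 would be the longer of the two forming bonds did not hold: it is the shorter. For comparison, the ring of the product has C6-C8 at 1.51 Å at the product end of the path and C4-C1 at 1.51 Å.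

For what comes next, the charges are IAO charges and the bond orders are of Wiberg's kind, in the IAO basis, at B3LYP-D3(BJ)/def2-SVP. The two new contacts register as C6-C8 with a bond order of 0.23 at the transition state and C4-C1 with a bond order of 0.27. Elsewhere in the skeleton the same point has C8-C1 with a bond order of 2.55, C6-C3 with a bond order of 1.16 and C4-N9 with a bond order of 1.39. The carbon bearing the acetyl group has a charge of -0.23 e on C6 at the reactant end of the path and then a charge of -0.18 e on C6 at the transition state. The methylene end has a charge of -0.26 e on C4 at the reactant end of the path and then a charge of -0.22 e on C4 at the transition state. On the alkyne, the terminal carbon has a charge of -0.24 e on C8 at the reactant end of the path and then a charge of -0.26 e on C8 at the transition state. The carbon with the cyclopropyl group has a charge of -0.04 e on C1 at the reactant end of the path and then a charge of -0.07 e on C1 at the transition state. The path runs in one stage. C6-C8 has made 23% of its change in bond order at the transition state, and C4-C1 has made 27% of its change in bond order. At the transition state, C4-C1 and C6-C8 are about equally far along. On average the two forming bonds stand at 25% of their change in bond order at the transition state. On the position of the saddle point along the path, the blind forecast that the transition state would be early holds: the transition state is early.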